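What happens in this step, and what should I allow for when I quote a barrier of its kind?

Begin with the groups on and next to the reacting atoms, which you can read straight off the drawing: `CC[C:6]#[N+:1][O-:5].C[C:3]1=[CH:2]CCC1=O>>CC[C:6]1=[N:1][O:5][C@H:2]2CCC(=O)[C@@:3]12C`. The step drawn here, read from left to right, is a 1,3-dipolar cycloaddition of a nitrile oxide to an alkene.

Take the left-hand molecule, `CC[C:6]#[N+:1][O-:5]`. Its reacting atoms run C6, N1, O5 in a chain. C6 carries an ethyl group and is triple-bonded to N1. N1 bears a formal positive charge, and O5, bonded to N1 alone, bears a formal negative charge. Neither N1 nor O5 has a substituent of its own.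

The partner, `C[C:3]1=[CH:2]CCC1=O`, is a five-membered ring ketone with one carbon-carbon double bond, C3-C2, in the ring. C3 carries a methyl group and is bonded directly to the carbonyl carbon. C2 carries one hydrogen, and two ring methylene groups lead from it round to the carbonyl carbon.

Two bonds form: C6-C3 joins the carbon end of the chain to the methyl-bearing alkene carbon, and O5-C2 joins the oxygen end to the alkene carbon with the hydrogen. In the same step C3-C2 drops to a single bond, and C6-N1 goes from a triple to a double bond. At the saddle point the reacting atoms C6, N1, O5, C2 and C3 form a ring of five atoms.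

What is new in the product, `CC[C:6]1=[N:1][O:5][C@H:2]2CCC(=O)[C@@:3]12C`, is a five-membered ring holding N1 and O5, fused to the carbocycle along C3-C2. C3 now bears four carbon neighbours: the methyl group, C6, C2 and the carbonyl carbon. C2 bears O5 and its hydrogen, C6 keeps the ethyl group, and no atom carries a formal charge. C2 and C3 are drawn as stereocentres.

Both barriers are electronic energies in the gas phase, counted from the separated molecules, on geometries from B3LYP-D3(BJ)/def2-SVP. This step's barrier reads 6.7 kcal/mol at B3LYP-D3(BJ)/def2-SVP and 10.4 kcal/mol at B3LYP-D3(BJ)/def2-TZVP, a move by +3.7 kcal/mol. In its class, 1,453 steps computed alike, the same change comes to +2.9 kcal/mol in the median and to between +2.1 kcal/mol and +4.0 kcal/mol in eight of ten: this step lies inside that span. Add the class's median to a barrier at B3LYP-D3(BJ)/def2-SVP: in eight of ten or more of these steps the sum lay within 1.1 kcal/mol of the barrier at B3LYP-D3(BJ)/def2-TZVP; on a next step of the class allow for as much. Held against this step: the sum, 9.6 kcal/mol, lies 0.8 kcal/mol from the barrier at B3LYP-D3(BJ)/def2-TZVP, 10.4 kcal/mol: inside the allowance.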